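Which bonds must be made and broken to turn the left side of `CC[CH:4](CC)[C:5](=O)[N:7]=[N+:6]=[N-:8]>>CC[CH:4](CC)[N:7]=[C:5]=O.[N:6]#[N:8]` into its right side, and what is each molecule on the two sides?

The step drawn here, read from left to right, is a Curtius rearrangement.

C4-N7 forms, while C4-C5 and N7-N6 break. The left side holds one molecule, the acyl azide `CC[CH:4](CC)[C:5](=O)[N:7]=[N+:6]=[N-:8]`. Its carbonyl carbon C5 bears a double-bonded oxygen and is joined by single bonds to C4 and to N7. C4 carries one hydrogen and two ethyl groups. The azide chain runs N7, N6, N8, with N7-N6 and N6-N8 both drawn as double bonds, a formal positive charge on N6 and a formal negative charge on N8.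

The right side holds two molecules. The first is the isocyanate `CC[CH:4](CC)[N:7]=[C:5]=O`, in which C4 has passed from C5 to N7. In it, C5-N7 rises to a double bond, and the chain from N7 through C5 to the oxygen has two double bonds in a row. The second is dinitrogen `[N:6]#[N:8]`, made of N6 and N8 alone, and N6-N8 is its triple bond. Neither product carries a formal charge.

Both levels are run on one set of geometries, from B3LYP-D3(BJ)/def2-SVP; all energies are electronic energies in the gas phase; a reaction energy is the difference between the separate, relaxed molecules of the two sides. This step's reaction energy is -45.4 kcal/mol at B3LYP-D3(BJ)/def2-SVP and -54.0 kcal/mol at ωB97M-V/def2-TZVP: the reaction energy shifts by -8.6 kcal/mol. Over 224 counted steps of this class, the median shift is -9.1 kcal/mol and eight of ten fall between -9.6 kcal/mol and -8.6 kcal/mol; among those counted, this step lies at the upper end of that span. For a further step of this class, take 9.1 kcal/mol off the value at B3LYP-D3(BJ)/def2-SVP, and the result estimates that step's reaction energy at ωB97M-V/def2-TZVP, with a margin of 0.5 kcal/mol, that span's farthest reach from its median; it is the shift's spread that the margin measures: how near either level comes to the true value is another matter. For this step the rule yields -45.4 kcal/mol less 9.1 kcal/mol, that is -54.5 kcal/mol, where ωB97M-V/def2-TZVP gives -54.0 kcal/mol, a gap of 0.5 kcal/mol, inside the margin.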